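`CO[C:3](=O)[C@@:5]1(C)[CH:2]=[CH:4][C:7](c2cc(F)cc(F)c2)=[CH:8]1>>CO[C:3](=O)[C@H:8]1[C:5](C)=[CH:2][CH:4]=[C:7]1c1cc(F)cc(F)c1`

`CO[C:3](=O)[C@:5]1(C)[CH:2]=[CH:4][C:7](OC(C)C)=[CH:8]1>>CO[C:3](=O)[C@@H:8]1[C:5](C)=[CH:2][CH:4]=[C:7]1OC(C)C`

The pair shown is made of two reactions of a single class: from left to right as drawn, a [1,5]-sigmatropic shift of an acyl group around a cyclopentadiene ring each time.

Both reactions are built on the same frame: a five-membered carbon ring of C5, C2, C4, C7 and C8, with a methyl group and a methyl ester on C5. C3 is the ester's carbonyl carbon. That is the left-hand side of each drawing, and C8 there carries one hydrogen. On the right-hand side of each, the ester stands on C8 beside that hydrogen, and C5 carries the methyl group alone. In both reactions the right-hand side has one new bond, C3-C8, and C3-C5 is gone. Inside the ring, C5-C2 rises to a double bond and C7-C4 rises to a double bond; C8-C7 drops to a single bond and C4-C2 drops to a single bond.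

The one group that changes is the one on C7: a 3,5-difluorophenyl ring in the 3,5-difluorophenyl member, an isopropoxy group joined through its oxygen in the isopropoxy member. On the left-hand side that group stands next to C8, the carbon that has the new bond on the right, and two ring bonds from C5, the carbon that holds the ester. On the right-hand side it stands on C7 again, right beside C8 and its ester. C7 itself is an end of two ring bonds that change, C8-C7 and C7-C4.

Lower means further towards the negative; at 1.0 kcal/mol or less apart, two reaction energies are too close to call; the level B3LYP-D3(BJ)/def2-SVP and electronic energy are common to the four reaction energies; both reaction energies are defined alike: the difference between the reactant and the product, each at its lowest located minimum, with the left-hand side subtracted; the structures of reactants and products were optimised once, in the gas phase, and both media use them.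

For the reaction energy in the gas phase the calculation returns -6.8 kcal/mol for the 3,5-difluorophenyl member and -3.6 kcal/mol for the isopropoxy member; the 3,5-difluorophenyl member's reaction energy is the lower of the two, by 3.2 kcal/mol.

In a conductor-like polarizable continuum model of acetonitrile the reaction energy of the 3,5-difluorophenyl member is -7.2 kcal/mol and that of the isopropoxy member -3.9 kcal/mol; the 3,5-difluorophenyl member's reaction energy is the lower of the two, by 3.3 kcal/mol.

The isopropoxy member's reaction energy less the 3,5-difluorophenyl member's equals the energy of an exchange on paper, in which the isopropoxy member's reaction runs forwards and the 3,5-difluorophenyl member's backwards.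

From the gas phase to the conductor-like model of acetonitrile, -0.4 kcal/mol is the shift of the 3,5-difluorophenyl member's reaction energy and -0.3 kcal/mol that of the isopropoxy member's; that takes the difference from +3.2 kcal/mol to +3.3 kcal/mol: a change of 0.1 kcal/mol.

In this class, where 126 pairs of 121 reactions are counted, one reaction energy shifts by 0.3 kcal/mol and a pair's difference by 0.2 kcal/mol (median sizes); in eight pairs out of ten the difference changes by 0.6 kcal/mol at most; for the 60 pairs that can be ranked in the gas phase, the ranking in the conductor-like model of acetonitrile is the same in 53, reversed in none and too close to call in 7; that count includes this pair.

In the case of one more pair from this class, the difference in the gas phase is kept as the estimate in the conductor-like model of acetonitrile, with 0.6 kcal/mol either way covering eight cases out of ten; of the 60 ranked pairs the ranking survives in 53; single reaction energies are shifted more, but less than twice as much: 0.3 kcal/mol against 0.2 kcal/mol in the median; what is measured is the change of medium, not the error of the continuum model.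

In this pair the difference changes by 0.1 kcal/mol, within the rule's 0.6 kcal/mol; and the 3,5-difluorophenyl member keeps the lower reaction energy from the gas phase to the conductor-like model of acetonitrile.

How often such an estimate holds was counted on some computed cases of the class; for further cases it may hold less often.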